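`CC[C:9](C)=[N+:2]=[N-:7].CO[C:6]#[CH:4]`

Two bonds have to be made, C9-C6 and N7-C4, in `CC[C:9](C)=[N+:2]=[N-:7].CO[C:6]#[CH:4]>>CC[C@:9]1(C)[N:2]=[N:7][CH:4]=[C:6]1OC`. The step drawn here, read from left to right, is a 1,3-dipolar cycloaddition of a diazo compound to an alkyne.

Which bonds are broken? None breaks; instead, C9-N2 drops to a single bond and C6-C4 drops to a double bond.

Which atoms does each molecule bring? The diazo compound brings the chain C9, N2, N7. C9 is its carbon end, double-bonded to N2 and carrying a methyl and an ethyl group. N2 bears the formal positive charge, and N7, the terminal atom, bears the formal negative charge. The alkyne brings C6 and C4, joined by a triple bond. C6 carries a methoxy group through its oxygen, and C4 carries one hydrogen.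

What does the product look like? It is a neutral ring of five atoms, running C9, N2, N7, C4, C6 and back to C9. A double bond joins N2 and N7. C9 holds four different groups, the methyl, the ethyl, N2 and C6, and is drawn with one defined configuration.

All barriers rest on electronic energies from B3LYP-D3(BJ)/def2-SVP; as its zero a barrier has the separated molecules; no structure was relaxed in a solvent model: each such model acts on the gas-phase geometries as they are. In a conductor-like polarizable continuum model of acetonitrile this step's barrier is 9.0 kcal/mol; in the SMD (solvation model based on density) continuum model of acetonitrile it is 8.6 kcal/mol; that makes a shift of -0.4 kcal/mol. With 520 steps of this class counted, the shifts centre on a median of -0.8 kcal/mol, with eight of ten inside -1.3 kcal/mol to -0.2 kcal/mol; this step, itself counted, lies within that span. Turning to a further step of this class, the barrier in the conductor-like model of acetonitrile less 0.8 kcal/mol serves as the estimate of the one in the SMD model of acetonitrile, the margin being 0.6 kcal/mol, the span's greatest distance from the median; such a margin leaves each model's own error aside; more than half of the median shift is margin here (0.6 kcal/mol of 0.8 kcal/mol): the direction carries to a further step, the size much less so. This step's barrier by the rule is 9.0 kcal/mol less 0.8 kcal/mol, which is 8.2 kcal/mol; computed in the SMD model of acetonitrile, the barrier is 8.6 kcal/mol, and that leaves 0.4 kcal/mol, inside the margin; the barrier in the conductor-like model of acetonitrile, left as it is, lies just as far from the value computed in the SMD model of acetonitrile, 0.4 kcal/mol.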